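A student asks: which bonds change in the step `C/[CH:2]=[CH:3]/CC#N.N#Cc1ccc([C:5](=[O:9])[O:1][OH:6])cc1>>C[C@H:2]1[C@H:3](CC#N)[O:6]1.N#Cc1ccc([C:5]([OH:9])=[O:1])cc1`, and how does that change run along the path?

Let us take it patiently, starting with the bonds that have to be made and broken. C2-O6 and C3-O6 are new bonds, and they join O6 to both carbons of the double bond in `C/[CH:2]=[CH:3]/CC#N`. C2 carries the methyl group and C3 carries the cyanomethyl group. The drawn product `C[C@@H:2]1[O:6][C@H:3]1CC#N` contains a three-membered ring. In the peracid `N#Cc1ccc([C:5](=[O:9])[O:1][OH:6])cc1`, C5 carries both O1 and O9, and O6 stands on O1 with H6 attached. O6-O1 breaks, and O6-H6 breaks as well. H6-O9 is a new bond, so H6 leaves O6 and ends up on O9 in `N#Cc1ccc([C:5](=[O:1])[OH:9])cc1`. Three other bonds change in the drawing: C2-C3 drops to a single bond, O1-C5 rises to a double bond, and C5-O9 drops to a single bond. Both cyano groups stay as drawn.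

The step drawn here, read from left to right, is an epoxidation of an alkene by a peracid (the Prilezhaev reaction).

So much can be read off the structures, and the rest comes from the calculation. From here on, unless something else is named, barriers are counted from the complex of the two partners and given in electronic energy, in the gas phase, at B3LYP-D3(BJ)/def2-SVP. Also, the bond orders are of Wiberg's kind, in the IAO basis and the charges are IAO charges.

Begin with O6 and its bonds to C2, C3, O1 and H6, and take H6-O9 alongside them. Once 1% of the stretch of the path in which the bonds change lies behind, the electronic energy at B3LYP-D3(BJ)/def2-SVP in the gas phase has come to 7.8 kcal/mol above the complex of the two partners; C2-O6 measures 2.49 Å (bond order 0.05), C3-O6 measures 2.41 Å (0.05), H6-O9 measures 1.72 Å (0.10), O6-H6 measures 0.99 Å (0.75), O6-O1 measures 1.47 Å (0.91).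

Where does the transition state lie? The transition state is reached at 39% of the stretch of the path in which the bonds change. The computed climb to that point comes out as a 16.7 kcal/mol barrier at B3LYP-D3(BJ)/def2-SVP in the gas phase, in electronic energy, above the complex of the two partners. Beside it stands a 25.4 kcal/mol barrier at ωB97M-V/def2-TZVP//B3LYP-D3(BJ)/def2-SVP in the gas phase, in electronic energy, above the complex of the two partners.

How far have the changing bonds come at the transition state? The several forming and breaking bonds have made 27% of their change in bond order at the transition state, on average: by that measure (under 40% early, over 60% late) it is early; where it lies on the way, in per cent of the stretch, is another measure.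

And how do the bonds at O6 stand against each other there? At the transition state, O6-O1 is further along than O6-H6, and at the transition state, O6-H6 is less advanced than C3-O6.

Now for the second part of your question. Do the bonds change together or one after the other? Along the path O6-O1 changes before O6-H6, and along the path H6-O9 lags behind C3-O6.

Where on the stretch do O6-O1 and O6-H6 each reach the middle of their change? O6-O1 has made half of its change by 42% of the stretch of the path in which the bonds change, and O6-H6 has made half of its change by 83% of that stretch.

And what of the two bonds to H6, do they run as a pair? Along the path H6-O9 and O6-H6 change together.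

The path has a single stage.

Now look again at O6-O1 and at the two bonds to H6, with C2-O6 and C3-O6 beside them. Once 77% of the stretch of the path in which the bonds change lies behind, the electronic energy at B3LYP-D3(BJ)/def2-SVP in the gas phase has come to 0.5 kcal/mol above the complex of the two partners; C2-O6 measures 1.82 Å (bond order 0.63), C3-O6 measures 1.66 Å (0.74), H6-O9 measures 1.44 Å (0.32), O6-H6 measures 1.14 Å (0.53), O6-O1 measures 2.16 Å (0.11).

In the calculation, the path goes on beyond the point at 77% of that stretch: the energy there is still 60.0 kcal/mol above the minimum at the product end of the path. The calculation gives a reaction energy of -59.5 kcal/mol at B3LYP-D3(BJ)/def2-SVP in the gas phase, in electronic energy, between the minima at the two ends of the path.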